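Which number is "the barrier" of the step `Cl[C:2]1=[CH:6]C[CH:7]=[CH:3]1.CCC(=O)/[CH:1]=[CH:8]\C>>CCC(=O)[C@@H:1]1[C@H:6]2C[C@H:7]([CH:3]=[C:2]2Cl)[C@@H:8]1C`?

The answer starts with the bonds. C6-C1 and C7-C8 are the two bonds that form, and no bond breaks. C6-C2, C3-C7 and C1-C8 each drop to a single bond, and C2-C3 rises to a double bond. As drawn, from left to right, this step is a Diels-Alder reaction. In `Cl[C:2]1=[CH:6]C[CH:7]=[CH:3]1`, a five-membered ring, a methylene carbon links C6 and C7, and the chlorine stands on C2. In `C/[CH:8]=[CH:1]\C(=O)CC`, C1 carries the propanoyl group and C8 the methyl group. At the transition state the reacting atoms form a ring of six atoms; the approach is endo, and the carbonyl of the propanoyl group is s-cis to the C1-C8 double bond.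

How high does this saddle point stand above the separated molecules, and how far does that height move with the kind of energy, the level of theory and the medium?

The setting, unless another is named: electronic energy, ωB97M-V/def2-TZVP//B3LYP-D3(BJ)/def2-SVP, the gas phase, with a barrier measured from the separated molecules. The calculation gives a 14.9 kcal/mol barrier at ωB97M-V/def2-TZVP//B3LYP-D3(BJ)/def2-SVP in the gas phase, in electronic energy, above the separated molecules. Zero-point energy comes next, with the saddle point at a 17.0 kcal/mol barrier at ωB97M-V/def2-TZVP//B3LYP-D3(BJ)/def2-SVP in the gas phase, in electronic energy with zero-point energy, above the separated molecules. Enthalpy places it at a 16.2 kcal/mol barrier at ωB97M-V/def2-TZVP//B3LYP-D3(BJ)/def2-SVP in the gas phase, in enthalpy, above the separated molecules. The first free energy in the series stands at a 31.1 kcal/mol barrier at ωB97M-V/def2-TZVP//B3LYP-D3(BJ)/def2-SVP in the gas phase, in free energy (harmonic, 1 atm), above the separated molecules. A change of standard state brings a 29.2 kcal/mol barrier at ωB97M-V/def2-TZVP//B3LYP-D3(BJ)/def2-SVP in the gas phase, in free energy (harmonic, 1 M), above the separated molecules.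

The treatment of low modes after Grimme places each vibration's entropy between that of a harmonic oscillator and that of a free rotor, the softer the vibration the closer to the rotor, while zero-point energy and enthalpy stay harmonic. With this treatment the saddle point stands at a 31.4 kcal/mol barrier at ωB97M-V/def2-TZVP//B3LYP-D3(BJ)/def2-SVP in the gas phase, in free energy (low modes after Grimme, 1 atm), above the separated molecules. The change of standard state then brings a 29.6 kcal/mol barrier at ωB97M-V/def2-TZVP//B3LYP-D3(BJ)/def2-SVP in the gas phase, in free energy (low modes after Grimme, 1 M), above the separated molecules.

Now the geometries stay and the method changes. Across the series, level after level on the same structures (the saddle point and the minima on both sides, from B3LYP-D3(BJ)/def2-SVP), the barrier in electronic energy above the separated molecules in the gas phase reads 9.0 kcal/mol at B3LYP-D3(BJ)/def2-SVP, 22.1 kcal/mol at B3LYP/6-31G(d), 11.4 kcal/mol at M06-2X/6-31G(d), 15.3 kcal/mol at ωB97X-D/6-311+G(d,p) and 14.9 kcal/mol at ωB97M-V/def2-TZVP. Taken one at a time, set against B3LYP-D3(BJ)/def2-SVP, M06-2X/6-31G(d)//B3LYP-D3(BJ)/def2-SVP raises the barrier, counted from the separated molecules, by 2.4 kcal/mol; both barriers are in electronic energy in the gas phase. In the same way, set against B3LYP-D3(BJ)/def2-SVP, ωB97X-D/6-311+G(d,p)//B3LYP-D3(BJ)/def2-SVP raises the barrier, counted from the separated molecules, by 6.3 kcal/mol; both barriers are in electronic energy in the gas phase. The remaining comparison runs likewise: set against B3LYP-D3(BJ)/def2-SVP, B3LYP/6-31G(d)//B3LYP-D3(BJ)/def2-SVP raises the barrier, counted from the separated molecules, by 13.1 kcal/mol; both barriers are in electronic energy in the gas phase.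

The surroundings of the saddle point are the last thing varied, with two solvents and two continuum models for each. For the first solvent, going from the gas phase to a conductor-like polarizable continuum model of acetonitrile at B3LYP-D3(BJ)/def2-SVP, in electronic energy, moves the barrier, counted from the separated molecules, by 0.0 kcal/mol: the two values count as about the same. Its second model gives this: going from the gas phase to the SMD (solvation model based on density) continuum model of acetonitrile at B3LYP-D3(BJ)/def2-SVP, in electronic energy, raises the barrier, counted from the separated molecules, by 1.3 kcal/mol. For the other solvent, going from the gas phase to a conductor-like polarizable continuum model of toluene at B3LYP-D3(BJ)/def2-SVP, in electronic energy, moves the barrier, counted from the separated molecules, by 0.1 kcal/mol: the two values count as about the same. Its second model gives this: going from the gas phase to the SMD (solvation model based on density) continuum model of toluene at B3LYP-D3(BJ)/def2-SVP, in electronic energy, raises the barrier, counted from the separated molecules, by 2.0 kcal/mol.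

The step leads to `CCC(=O)[C@H]1[C@@H](C)[C@H]2C=C(Cl)[C@@H]1C2`. The path ends with a reaction energy of -16.7 kcal/mol at B3LYP-D3(BJ)/def2-SVP in the gas phase, in electronic energy, between the minima at the two ends of the path. The same structures carry a reaction energy of -21.8 kcal/mol at ωB97M-V/def2-TZVP//B3LYP-D3(BJ)/def2-SVP in the gas phase, in electronic energy, between the minima at the two ends of the path.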